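`C=[C:1](C)[C@@H:8](N)[C:3](=O)[NH2:9]`

Notes to self on this fragmentation. Bookkeeping of bonds: C1-N9 forms, C8-C1 breaks, C3-N9 breaks. The labelled reaction is `C=[C:1](C)[C@@H:8](N)[C:3](=O)[NH2:9]>>N[CH:8]=[C:3]=O.C=[C:1](C)[NH2:9]`.

Reading the reactant `C=[C:1](C)[C@@H:8](N)[C:3](=O)[NH2:9]`: C8 is the stereocentre. It carries an amino group, the isopropenyl carbon C1 and the amide carbon C3. N9 is the amide nitrogen on C3. What happens, as drawn, is a swap of partners: N9 leaves the carbonyl carbon and ends up on C1, while C1 lets go of C8. What remains of the backbone is `N[CH:8]=[C:3]=O`, in which C8-C3 rises to a double bond. The other fragment is `C=[C:1](C)[NH2:9]`, with N9 now on the alkene carbon that also bears the methyl group.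

At the saddle point the reacting atoms C1, C8, C3 and N9 form a ring of four atoms. One molecule goes in, two come out, and all of the bond changes belong to the same step.

The saddle point and the minima on both sides of it were optimised at B3LYP-D3(BJ)/def2-SVP in the gas phase; the other levels are single points on those structures. Questions I want answered before I quote any barrier for this step. How high is the climb at the level of the geometries? What does the dispersion term do to it? How does the number differ at a different level on the same structures?

Convention for everything below: unless something else is named, an energy here is an electronic energy at B3LYP-D3(BJ)/def2-SVP in the gas phase, and a barrier is counted from the minimum at the reactant end of the path.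

Shifts before absolute values. On the dispersion term: at B3LYP-D3(BJ)/def2-SVP, in electronic energy, the D3(BJ) dispersion term moves the barrier, counted from the minimum at the reactant end of the path, by 0.7 kcal/mol, which counts as about the same. Next the other level: set against B3LYP-D3(BJ)/def2-SVP, M06-2X/def2-TZVP//B3LYP-D3(BJ)/def2-SVP raises the barrier, counted from the minimum at the reactant end of the path, by 3.0 kcal/mol, both in electronic energy in the gas phase.

Now the barriers themselves, same order of levels: keeping the structures of the saddle point and of the minima on both sides as B3LYP-D3(BJ)/def2-SVP gave them, the barrier in electronic energy above the minimum at the reactant end of the path in the gas phase is 91.7 kcal/mol at B3LYP-D3(BJ)/def2-SVP, 92.4 kcal/mol at B3LYP/def2-SVP and 94.7 kcal/mol at M06-2X/def2-TZVP.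

Reaction energies get their own paragraph. For the fragmentation into the two products the calculation gives a reaction energy of 44.4 kcal/mol in electronic energy between the minima at the two ends of the path at B3LYP-D3(BJ)/def2-SVP in the gas phase. Leaving the dispersion term out, I get a reaction energy of 42.2 kcal/mol in electronic energy between the minima at the two ends of the path at B3LYP/def2-SVP//B3LYP-D3(BJ)/def2-SVP in the gas phase. The remaining single point yields a reaction energy of 43.7 kcal/mol in electronic energy between the minima at the two ends of the path at M06-2X/def2-TZVP//B3LYP-D3(BJ)/def2-SVP in the gas phase.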